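`[BH3-:6][NH3+:9].COC[C:3](C(F)F)=[O:1]>>[BH2:6][NH2:9].COC[C@@H:3](C(F)F)[OH:1]`

`[BH3-:6][NH3+:9].COC[C:3](c1ccncc1)=[O:1]>>[BH2:6][NH2:9].COC[C@@H:3](c1ccncc1)[OH:1]`

One class holds both reactions shown: taken from left to right as drawn, either one is a transfer of two hydrogens from an amine borane to a carbonyl group.

The single change: the group on C3. The difluoromethyl member has a difluoromethyl group there, the 4-pyridyl member a 4-pyridyl group, tied to C3 through the ring carbon opposite the ring nitrogen. Left-hand side of each reaction, two separate molecules: the amine borane, with H6 on B6, H9 on N9 and B6 bonded to N9, and the ketone, with C3 double-bonded to O1 and a methoxymethyl group as the second substituent on C3. Right-hand side, again two separate molecules: the boron-nitrogen compound, with two hydrogens each on B6 and N9, and the alcohol, in which C3 carries the former H6 and O1 carries the former H9. New on the right: H6-C3 and H9-O1. Gone from the left: B6-H6 and H9-N9. C3-O1 drops to a single bond, and C3 is drawn with a defined configuration. On both sides the changed group sits directly on C3, an atom whose bonds change, and one atom away from O1. The two fluorines stand on the carbon attached to C3; the ring nitrogen stands four bonds from C3.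

Structures are not part of the comparison: reactants and products are those of B3LYP-D3(BJ)/def2-SVP, and so are the harmonic frequencies; which member has the lower, that is the more negative, reaction energy is said only for differences above 1.0 kcal/mol; only the kind of energy changes; level and medium stay B3LYP-D3(BJ)/def2-SVP and the gas phase; right-hand side less left-hand side, taken between the separate, relaxed molecules of the two sides: that is either member's reaction energy; the conditions behind a free energy are an ideal gas at 1 atm for each molecule, and 298.15 K.

In electronic energy the difluoromethyl member shows a reaction energy of -28.5 kcal/mol, the 4-pyridyl member one of -21.5 kcal/mol; the two differ by 7.0 kcal/mol, with the difluoromethyl member the lower.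

Taken in free energy, the reaction energy is -26.0 kcal/mol in the difluoromethyl member's case and -20.1 kcal/mol in the 4-pyridyl member's; the difference comes to 5.9 kcal/mol, and the lower value belongs to the difluoromethyl member.

The 4-pyridyl member's reaction energy less the difluoromethyl member's equals the energy of an exchange on paper, in which the 4-pyridyl member's reaction runs forwards and the difluoromethyl member's backwards.

Between electronic energy and free energy the shifts in reaction energy are +2.5 kcal/mol for the difluoromethyl member, +1.4 kcal/mol for the 4-pyridyl member; that takes the difference from +7.0 kcal/mol to +5.9 kcal/mol: a change of 1.1 kcal/mol.

In this class, where 271 pairs of 249 reactions are counted, this change of the kind of energy shifts a reaction energy by 2.0 kcal/mol and the difference within a pair by 0.4 kcal/mol, median sizes; in eight pairs out of ten the difference changes by at most 0.8 kcal/mol; a lower member is named in electronic energy in 198 pairs; in free energy that member stays lower in 184, gives way in none, and the call is too close in 14; this pair was itself counted.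

In the case of one more pair from this class, no correction is applied: the difference in electronic energy is taken over in free energy, and eight times out of ten that misses by 0.8 kcal/mol or less; of the 198 ranked pairs the ranking survives in 184; one reaction energy alone shifts by 2.0 kcal/mol in the median, at least double the 0.4 kcal/mol of a difference; agreement between the two settings is counted; the accuracy of the harmonic treatment is a separate matter.

Carried over unchanged, this pair's difference would be off by 1.1 kcal/mol, outside the 0.8 kcal/mol allowed; and the difluoromethyl member keeps the lower reaction energy from electronic energy to free energy.

How often such an estimate holds was counted on some computed cases of the class; for further cases it may hold less often.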